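`N#Cc1cccc([N:5]=[N+:2]=[N-:4])c1.NC(=O)[CH:8]=[CH2:9]`

Let us start with what sits on the reacting atoms. N5 of the azide carries an aromatic ring, and that ring has a cyano group meta to N5. N2 is the central nitrogen with the formal plus charge, and N4 is the free end with the formal minus charge. On the alkene, C8 carries the amide group, and C9 is a methylene end. Written out, the step on the board is `N#Cc1cccc([N:5]=[N+:2]=[N-:4])c1.NC(=O)[CH:8]=[CH2:9]>>N#Cc1cccc([N:5]2[N:2]=[N:4][C@@H:8](C(N)=O)[CH2:9]2)c1`. Two bonds form here, N5-C9 and N4-C8. The drawn product has a five-membered ring of N5, N2, N4, C8 and C9. C9-C8 drops to a single bond, and so does N5-N2.

The step drawn here, read from left to right, is a 1,3-dipolar cycloaddition of an azide to an alkene.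

What might one guess from these structures alone? The forecaster reasoned that the amide group should speed the addition by lowering the empty orbital of the alkene. It thought that the cyano group should raise the barrier a little. The forecaster judged that these two effects should fix the height of the climb. For the energy of the step, the forecaster expected a release as two pi bonds give way to two new sigma bonds. It reasoned that the charge separation of the azide should also be relieved. It thought that lost conjugation between amide and alkene should temper that release.

So how high is the climb? For the energies on this board, what follows is electronic energy at ωB97M-V/def2-TZVP on geometries from B3LYP-D3(BJ)/def2-SVP in the gas phase wherever nothing else is named, with each barrier counted from the separated molecules. The calculation places the saddle point at a barrier of 16.0 kcal/mol in electronic energy above the separated molecules at ωB97M-V/def2-TZVP//B3LYP-D3(BJ)/def2-SVP in the gas phase. The blind forecast of 19.5 kcal/mol for the barrier in electronic energy above the separated molecules at ωB97M-V/def2-TZVP//B3LYP-D3(BJ)/def2-SVP in the gas phase was 3.5 kcal/mol too high.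

That same saddle point carries other numbers too. Next on the board comes a barrier of 17.3 kcal/mol in electronic energy with zero-point energy above the separated molecules at ωB97M-V/def2-TZVP//B3LYP-D3(BJ)/def2-SVP in the gas phase. We then write down a barrier of 16.7 kcal/mol in enthalpy above the separated molecules at ωB97M-V/def2-TZVP//B3LYP-D3(BJ)/def2-SVP in the gas phase.

The free energy of activation is the gap in Gibbs energy between the saddle point and the separated molecules, the quantity that enters a rate constant. The harmonic treatment brings us to a barrier of 29.5 kcal/mol in free energy (harmonic, 1 atm) above the separated molecules at ωB97M-V/def2-TZVP//B3LYP-D3(BJ)/def2-SVP in the gas phase. With the low modes treated differently, we arrive at a barrier of 30.9 kcal/mol in free energy (low modes after Grimme, 1 atm) above the separated molecules at ωB97M-V/def2-TZVP//B3LYP-D3(BJ)/def2-SVP in the gas phase. A change of standard state gives a barrier of 27.7 kcal/mol in free energy (harmonic, 1 M) above the separated molecules at ωB97M-V/def2-TZVP//B3LYP-D3(BJ)/def2-SVP in the gas phase. The low-mode version of that entry is a barrier of 29.0 kcal/mol in free energy (low modes after Grimme, 1 M) above the separated molecules at ωB97M-V/def2-TZVP//B3LYP-D3(BJ)/def2-SVP in the gas phase.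

Where does the step lead? The path ends with a -23.3 kcal/mol reaction energy in electronic energy between the minima at the two ends of the path at B3LYP-D3(BJ)/def2-SVP in the gas phase. The refined energies show a -27.3 kcal/mol reaction energy in electronic energy between the minima at the two ends of the path at ωB97M-V/def2-TZVP//B3LYP-D3(BJ)/def2-SVP in the gas phase. The relaxed molecules show a -33.5 kcal/mol reaction energy in electronic energy between the separate, relaxed molecules of the two sides at ωB97M-V/def2-TZVP//B3LYP-D3(BJ)/def2-SVP in the gas phase. The blind forecast of -30.0 kcal/mol for the reaction energy in electronic energy between the separate, relaxed molecules of the two sides at ωB97M-V/def2-TZVP//B3LYP-D3(BJ)/def2-SVP in the gas phase was 3.5 kcal/mol too high.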